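Notes to self on a fragmentation step, `C#[C:7][CH2:2][C:6](=C)[N:3](C)C>>C=[C:6]=[CH2:2].C#[C:7][N:3](C)C`. Start with what is drawn. The reactant `C#[C:7][CH2:2][C:6](=C)[N:3](C)C` has a dimethylamino nitrogen, N3, sitting on C6. C6 also carries a terminal methylene through a double bond and is joined to the methylene carbon C2. C2 in turn is joined to C7, the inner carbon of a terminal alkyne. The products are `C=[C:6]=[CH2:2]` and `C#[C:7][N:3](C)C`. To get there, N3-C7 forms, C2-C7 breaks and N3-C6 breaks, while C2-C6 rises to a double bond. The atoms N3, C6, C2 and C7 are the reacting atoms, and at the transition state they form a ring of four atoms.

What would one expect from the structures alone? The forecaster reasoned that the nitrogen lone pair makes N3 nucleophilic and that C7 could accept it. It reasoned that N3 would therefore lean toward C7 and build the new bond while N3-C6 was still largely intact. The forecaster thought that C2-C7 and N3-C6 would let go only afterwards, so the motion should split into two stages over a single saddle point. The forecaster argued that a sigma bond is lost overall and that the products should be less stable than the reactant, so the transition state was expected to be late. For the barrier, the forecaster pictured a four-centre shift with poor overlap in a small ring, and it guessed a value on that reasoning.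

Now the walk along the path. Two conventions to fix before anything else: the bond orders are of Wiberg's kind, in the IAO basis and the charges are IAO charges. Also, energies are given in electronic energy at B3LYP-D3(BJ)/def2-SVP in the gas phase, unless something else is named, and a barrier is counted from the minimum at the reactant end of the path.

The place to begin is the reactant end of the stretch, looking at how far N3 stands from C7 and at the two bonds that have to go: at 1% of the stretch of the path in which the bonds change the electronic energy at B3LYP-D3(BJ)/def2-SVP in the gas phase is 23.4 kcal/mol above the minimum at the reactant end of the path, with N3-C7 at 2.27 Å (bond order 0.05), C2-C7 at 1.48 Å (1.04), N3-C6 at 1.41 Å (1.03).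

Next thing to look at is the same three contacts further on, with attention on which of the two old bonds still has bond order left. In the calculation, at 75% of that stretch the energy is 83.8 kcal/mol, with N3-C7 at 1.40 Å (bond order 1.01), C2-C7 at 2.63 Å (0.03), N3-C6 at 1.62 Å (0.72).

Where does the saddle point sit between all this? The computed path says that the transition state lies at 65% of the stretch of the path in which the bonds change. Regarding its character, the blind forecast that the transition state would be late holds: judged by how far the bond changes have come, the transition state is late.

Which bond goes when? For the new bond, N3-C7 is half changed at 28% of the stretch of the path in which the bonds change. For the carbon-carbon bond, C2-C7 is half changed at 51% of that stretch, and for the old bond to nitrogen, N3-C6 is half changed at 82% of that stretch. The blind forecast that N3-C7 would change before N3-C6 along the path holds: along the path N3-C7 changes before N3-C6. At the saddle point itself, at the transition state, C2-C7 is further along than N3-C6.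

On the overall form of the path: the blind forecast that the path would run in two stages holds: the path runs in two stages through a single transition state, with no minimum between them.

How high is the top? The path's own level yields a barrier of 85.8 kcal/mol in electronic energy above the minimum at the reactant end of the path at B3LYP-D3(BJ)/def2-SVP in the gas phase. A single-point check on the same geometries comes out as a barrier of 87.0 kcal/mol in electronic energy above the minimum at the reactant end of the path at ωB97M-V/def2-TZVP//B3LYP-D3(BJ)/def2-SVP in the gas phase. As for the height, the blind forecast of 55.0 kcal/mol for the barrier in electronic energy above the minimum at the reactant end of the path at B3LYP-D3(BJ)/def2-SVP in the gas phase lies 30.8 kcal/mol under the calculated value.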